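What did the forecaster have to go on? It had the drawn structures, the bonds that change, the method and the medium. It had no energy, no length and no bond order from any calculation. The reactant is `COC[CH:6]1[CH:8]=[CH:5][CH:3]=[CH:4]1`, a five-membered carbon ring with two double bonds and one saturated carbon. That saturated carbon, C6, carries the methoxymethyl group and the hydrogen H6. In the product `COC[C:6]1=[CH:8][CH:5]=[CH:3][CH2:4]1` the hydrogen stands on the neighbouring ring carbon C4. So H6-C6 breaks and H6-C4 forms. As drawn, C6-C8 rises to a double bond, and so does C5-C3. C8-C5 drops to a single bond, and so does C3-C4.

What did the forecaster make of this? The forecaster pictured a neutral shift in which the hydrogen would pass over two directly bonded ring carbons. It reasoned that the ring would keep the hydrogen close to both carbons and so keep the barrier from being severe. The forecaster thought that the substituent on C6 should take a little off the barrier of the unsubstituted ring. It reasoned that the ether oxygen could not conjugate and would matter little. The forecaster expected both partial bonds to hydrogen to be stretched and alike in length. It guessed the breaking bond somewhat shorter than the forming one, since it expected the product to lie below the reactant. The forecaster judged that the saddle point would be central.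

What has to be known before anything else? The geometry of the bridging hydrogen. At the start of its journey the hydrogen is bound normally, with H6-C6 measuring 1.11 Å at the reactant end of the path. How far has that bond stretched at the top? The optimised saddle point has H6-C6 measuring 1.31 Å at the transition state. On this breaking bond, the forecast of 1.40 Å for H6-C6 was 0.09 Å too long, which counts as a hit. The other side of the bridge is the new bond, and there the calculation finds H6-C4 measuring 1.32 Å. The forecast of 1.44 Å for H6-C4 was 0.12 Å too long, which counts as a hit. For reference, the finished bond shows H6-C4 measuring 1.11 Å at the product end of the path.

How much bonding does the hydrogen have at these lengths? That question calls for a convention: the charges are IAO charges and the bond orders are of Wiberg's kind, in the IAO basis, at B3LYP-D3(BJ)/def2-SVP. The hydrogen then carries a bond order of 0.43 for H6-C6 at the transition state and a bond order of 0.43 for H6-C4. What of the ring carbons that only reshuffle their double bonds? In the calculation they show a bond order of 1.34 for C6-C8 and a bond order of 1.37 for C3-C4, next to a bond order of 1.45 for C5-C3 and a bond order of 1.46 for C8-C5. Counted as progress, H6-C6 has made 52% of its change in bond order, and H6-C4 has made 47% of its change in bond order. Do the changes come in separate phases? The computed path says that along the path the bonds change in one stage, and it comes with a synchronicity of 0.95 at the transition state. Where on the way from reactant to product does the saddle point then stand? The two forming and breaking bonds have made 50% of their change in bond order on average at the transition state. As to its place, the blind forecast that the transition state would be central holds: the saddle point is central.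

The last question is how high the saddle point lies, and an energy means nothing until its convention is fixed: barriers are counted from the reactant at its lowest located minimum; unless something else is named they are given in free energy (low modes after Grimme, 1 M), in the gas phase, at M06-2X/def2-TZVP//B3LYP-D3(BJ)/def2-SVP. How do the two ends of the step compare? The calculation yields a reaction energy of -2.3 kcal/mol in free energy (low modes after Grimme, 1 M) between the separate, relaxed molecules of the two sides at M06-2X/def2-TZVP//B3LYP-D3(BJ)/def2-SVP in the gas phase. The climb itself comes out as a barrier of 22.2 kcal/mol in free energy (low modes after Grimme, 1 M) above the reactant at its lowest located minimum at M06-2X/def2-TZVP//B3LYP-D3(BJ)/def2-SVP in the gas phase. Against that number, the blind forecast of 25.0 kcal/mol for the barrier in free energy (low modes after Grimme, 1 M) above the reactant at its lowest located minimum at M06-2X/def2-TZVP//B3LYP-D3(BJ)/def2-SVP in the gas phase was 2.8 kcal/mol too high.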